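The bonds to be made in `C[C:8]([CH:7]=[CH2:9])=[CH2:4].c1cc(C[CH:6]=[O:5])co1>>C[C:8]1=[CH:7][CH2:9][C@H:6](Cc2ccoc2)[O:5][CH2:4]1` are C9-C6 and C4-O5. No bond is drawn as breaking outright. C6-O5 drops to a single bond, C8-C4 drops to a single bond and C9-C7 drops to a single bond, while C7-C8 rises to a double bond. C9 and C4 are the two methylene ends of `[CH2:9]=[CH:7][C:8](=[CH2:4])C`, and C8 carries the methyl group. C6 and O5 are the carbonyl carbon and oxygen of `O=CCc1ccoc1`, and the furan ring stays as drawn.

The step drawn here, read from left to right, is a hetero-Diels-Alder reaction of a diene with a heterodienophile.

Where does the geometry come from? The saddle point and the minima on both sides were optimised at B3LYP-D3(BJ)/def2-SVP, and every other level here is a single point on those geometries. At that saddle point the reacting atoms form a ring of six atoms, and the shape is endo.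

Two questions stay open. What does going to each other level do to the barrier of this saddle point? And what does each level give for the reaction energy? Here the level is B3LYP-D3(BJ)/def2-SVP in the gas phase, energies are told in electronic energy and a barrier is measured from the separated molecules, save where something else is named.

Three other levels are at hand. They share one functional, so they can be taken one basis set after another. For the first basis set, going from B3LYP-D3(BJ)/def2-SVP to M06-2X/6-31G(d)//B3LYP-D3(BJ)/def2-SVP, in electronic energy in the gas phase, raises the barrier, counted from the separated molecules, by 2.3 kcal/mol. For the second, going from B3LYP-D3(BJ)/def2-SVP to M06-2X/6-311+G(d,p)//B3LYP-D3(BJ)/def2-SVP, in electronic energy in the gas phase, raises the barrier, counted from the separated molecules, by 4.7 kcal/mol. With the third, going from B3LYP-D3(BJ)/def2-SVP to M06-2X/def2-TZVP//B3LYP-D3(BJ)/def2-SVP, in electronic energy in the gas phase, raises the barrier, counted from the separated molecules, by 6.6 kcal/mol.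

How high is the barrier itself at each level? The geometry's own level carries a barrier of 19.2 kcal/mol at B3LYP-D3(BJ)/def2-SVP in the gas phase, in electronic energy, above the separated molecules. In the same order, the first single point yields a barrier of 21.5 kcal/mol at M06-2X/6-31G(d)//B3LYP-D3(BJ)/def2-SVP in the gas phase, in electronic energy, above the separated molecules. The second has a barrier of 23.9 kcal/mol at M06-2X/6-311+G(d,p)//B3LYP-D3(BJ)/def2-SVP in the gas phase, in electronic energy, above the separated molecules. The third arrives at a barrier of 25.8 kcal/mol at M06-2X/def2-TZVP//B3LYP-D3(BJ)/def2-SVP in the gas phase, in electronic energy, above the separated molecules.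

What separates the two ends of the step? Here the geometry's own level comes to a -27.4 kcal/mol reaction energy at B3LYP-D3(BJ)/def2-SVP in the gas phase, in electronic energy, between the separate, relaxed molecules of the two sides. The first single point yields a -33.9 kcal/mol reaction energy at M06-2X/6-31G(d)//B3LYP-D3(BJ)/def2-SVP in the gas phase, in electronic energy, between the separate, relaxed molecules of the two sides. The second has a -29.4 kcal/mol reaction energy at M06-2X/6-311+G(d,p)//B3LYP-D3(BJ)/def2-SVP in the gas phase, in electronic energy, between the separate, relaxed molecules of the two sides. The third arrives at a -28.6 kcal/mol reaction energy at M06-2X/def2-TZVP//B3LYP-D3(BJ)/def2-SVP in the gas phase, in electronic energy, between the separate, relaxed molecules of the two sides.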